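The bonds to be made and broken are read from the labels of `CC[C@H:7](COC)[C:6](=O)[N:4]=[N+:2]=[N-:8]>>CC[C@H:7](COC)[N:4]=[C:6]=O.[N:2]#[N:8]`: C7-N4 forms, while C7-C6 and N4-N2 break. The step drawn here, read from left to right, is a Curtius rearrangement.

On the left stands one molecule, the acyl azide `CC[C@H:7](COC)[C:6](=O)[N:4]=[N+:2]=[N-:8]`. On the right stand two, the isocyanate `CC[C@H:7](COC)[N:4]=[C:6]=O` and dinitrogen `[N:2]#[N:8]`. The reacting end of the acyl azide is an open chain of five atoms: C7 is joined to C6, C6 to N4, N4 to N2 and N2 to N8. C6 is the carbonyl carbon, and its double bond to oxygen is drawn on both sides of the arrow. N4 is the azide nitrogen bonded to the carbonyl carbon, N2 is the central azide nitrogen with the formal positive charge, and N8 is the terminal nitrogen with the formal negative charge. A double bond is drawn between N4 and N2, and another between N2 and N8.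

N4-N2 breaks, and N2 and N8 leave as dinitrogen, drawn there with a triple bond between them. C7-C6 breaks as well, and C7 passes with everything it carries from C6 to N4, where C7-N4 is the new bond. C6-N4, a single bond in the acyl azide, rises to a double bond in the isocyanate. In that product N4 has two neighbours, C7 and C6, and C6 has two, N4 and the oxygen.

C7 is the carbon that moves. It bears one hydrogen, an ethyl group and a methoxymethyl group, and all three stay on it from the reactant to the product. C7 is a stereocentre, and the structures carry the same written chirality mark at C7 on both sides, with N4 standing in the written place of C6. The ether oxygen of the methoxymethyl group lies two bonds from C7, and the methylene carbon of the ethyl group lies one bond from it.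

Counted from the minimum at the reactant end of the path, the energies are electronic, at B3LYP-D3(BJ)/def2-SVP in the gas phase; how far a bond has come is measured by the share made of its change in Wiberg bond order from end to end of the path. 34.0 kcal/mol is the barrier, -47.1 kcal/mol the reaction energy. The saddle point has C7-N4 at 2.19 Å (bond order 0.15), C7-C6 at 1.59 Å (bond order 0.77) and N4-N2 at 1.79 Å (bond order 0.48). On the mean the three forming and breaking bonds have come 34% of their way at the saddle point; the 165 steps of its class computed alike show a median of 35%, eight of ten between 33% and 36%: this step lies at the lower edge of that span, within a point of its end. Halved at the median of their reaction energies, -47.7 kcal/mol, these steps show a median of 35% at the saddle points of the more downhill half and of 35% in the other half: within a point of each other: in this class the two halves do not part; this step is of the less downhill half. Its class beside two others computed alike, in the order of their median reaction energies; each gives that median and the median of how far the bonds have come at the saddle points: this step's class, 165 steps: -47.7 kcal/mol, 35%; a transfer of two hydrogens from an amine borane to a carbonyl group, 97 steps: -15.3 kcal/mol, 38%; a retro-Diels-Alder loss of an alkyne from a 7-oxanorbornadiene to a furan, 90 steps: +11.2 kcal/mol, 60%. Eight of ten or more of the steps of this step's class keep within 2 points of its median; allow for as much on a next step of the class. With the geometries unchanged, a better level, ωB97M-V/def2-TZVP, gives this step a barrier of 26.1 kcal/mol and a reaction energy of -54.9 kcal/mol. At ωB97M-V/def2-TZVP the median reaction energy for this step's class would be about -56 kcal/mol in place of -47.7 kcal/mol.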